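Start with what sits at the reacting atoms in `CC(=O)[CH:3]=[N+:2]=[N-:9].NC(=O)[CH:7]=[CH2:8]>>CC(=O)[C@H:3]1[N:2]=[N:9][C@H:7](C(N)=O)[CH2:8]1`. As drawn, from left to right, this step is a 1,3-dipolar cycloaddition of a diazo compound to an alkene.

In the diazo compound, C3 carries one hydrogen and an acetyl group, bonded through its carbonyl carbon. C3 is double-bonded to N2, which bears the formal plus charge, and N2 is double-bonded to the end nitrogen N9, which bears the formal minus charge. In the alkene, C7 carries one hydrogen and a primary amide group, also bonded through its carbonyl carbon, while C8 is the methylene end with two hydrogens. The methyl of the acetyl group, both carbonyl oxygens and the amide nitrogen stay as drawn on both sides of the arrow.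

The labels show how the two molecules join. C3 meets the methylene end, and C3-C8 forms. The end nitrogen N9 meets the carbon that bears the amide group, and N9-C7 forms. Two bonds form, then, and each molecule joins through both of its reacting ends. C3-N2 drops to a single bond, and C8-C7 drops to a single bond. N2-N9 is drawn as a double bond on both sides of the arrow.

The product has a new five-membered ring, and its two nitrogens carry no formal charges. C3 now bears the acetyl group and C7 the amide group, each with one hydrogen, and both carbons are drawn as stereocentres.

The geometries come from B3LYP-D3(BJ)/def2-SVP; the barriers, electronic energies in the gas phase, count from the separated molecules. At M06-2X/def2-TZVP this step's barrier is 15.8 kcal/mol, at ωB97M-V/def2-TZVP 14.5 kcal/mol: a move by -1.3 kcal/mol. Of its class 633 steps are computed alike: for them that move has a median of -1.5 kcal/mol, and eight of ten lie between -2.0 kcal/mol and -0.9 kcal/mol: this step lies inside that span. The barrier at M06-2X/def2-TZVP with the class's median added came within 0.6 kcal/mol of the barrier at ωB97M-V/def2-TZVP in eight of ten or more of these steps: allow for as much on a next step of the class. This step's own sum, 14.3 kcal/mol, misses its barrier at ωB97M-V/def2-TZVP by 0.2 kcal/mol: within the allowance.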